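`c1ccc([S:1][O:6][CH2:8][C:3]#[C:5]c2cccnc2)cc1`

A phenyl group sits on S1 and a pyridine ring on C5 in the step drawn as `c1ccc([S:1][O:6][CH2:8][C:3]#[C:5]c2cccnc2)cc1>>c1ccc([S@@:1]([C:5](c2cccnc2)=[C:3]=[CH2:8])=[O:6])cc1`. The step drawn here, read from left to right, is a [2,3]-sigmatropic rearrangement of a propargylic sulfenate to an allenyl sulfoxide.

What joins these two groups in the reactant? Sulfur S1 has one other bond, a single bond to O6, and O6 is bonded to the methylene carbon C8. C8 is bonded to C3, and C3 is joined to C5 by a triple bond. The pyridine ring is attached to C5 through a ring carbon, with one further ring carbon between that point and the ring nitrogen.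

Which links between atoms are made and broken? C8-O6 breaks and C5-S1 forms. The new bond joins the two ends of the chain S1, O6, C8, C3, C5, and at the saddle point these reacting atoms form a ring of five atoms.

What becomes of the bonds between atoms that remain joined? C3-C8 rises to a double bond, O6-S1 rises to a double bond, and C5-C3 drops to a double bond.

What is new in the product? The atoms C5, C3 and C8 now make up an allene with a terminal methylene carbon, and C5 bears the pyridine ring and sulfur. S1 is now a sulfoxide sulfur bonded to the phenyl group, O6 and C5, and it is drawn as a stereocentre with one defined configuration.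

Electronic energies in the gas phase, barriers from the reactant at its lowest located minimum; both levels on geometries from B3LYP-D3(BJ)/def2-SVP. This step's barrier reads 25.2 kcal/mol at B3LYP/def2-SVP and 22.0 kcal/mol at B3LYP-D3(BJ)/def2-SVP, a move by -3.2 kcal/mol. Eight of ten of the 138 steps of its class computed alike show a move between -3.9 kcal/mol and -0.5 kcal/mol, with a median of -2.6 kcal/mol: this step lies inside that span. The class's median added to the barrier at B3LYP/def2-SVP estimates the barrier at B3LYP-D3(BJ)/def2-SVP for a next step computed alike, 2.1 kcal/mol being the allowance: among the steps counted the allowance covered eight of ten or more. Left as it stands, this step's 25.2 kcal/mol at B3LYP/def2-SVP lies 3.2 kcal/mol from its barrier at B3LYP-D3(BJ)/def2-SVP; adding the median gives 22.6 kcal/mol and leaves 0.6 kcal/mol: within the allowance. This step is itself among the 138 steps counted.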